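`CC(C)[N-:4]/[N+:8](C)=[N:5]/C.Cl[C:2]#[CH:7]>>CC(C)[N:4]1[N:8](C)[N:5](C)[CH:7]=[C:2]1Cl`

`C/[N:5]=[N+:8](\C)[N-:4]C(=O)C(F)(F)F.Cl[C:2]#[CH:7]>>C[N:5]1[N:8](C)[N:4](C(=O)C(F)(F)F)[C:2](Cl)=[CH:7]1`

As drawn, from left to right, either reaction is a 1,3-dipolar cycloaddition of an azimine to an alkyne.

The isopropyl member carries an isopropyl group on N4 and the trifluoroacetyl member carries a trifluoroacetyl group on N4; that group is the one change between the two drawings. In the isopropyl member, N4 is bonded to a carbon bearing two methyl groups and a hydrogen, whereas in the trifluoroacetyl member it is bonded to a carbonyl carbon bearing a trifluoromethyl group. The rest of the azimine is common to both: a chain of three nitrogens, N5, N8 and N4, with a methyl group on N5 and another on N8, drawn with a double bond N5-N8, a formal positive charge on N8 and a formal negative charge on N4. The partner in both is chloroacetylene, with chlorine on C2 and hydrogen on C7 across a triple bond. In each reaction two bonds form, N5-C7 and N4-C2, and no bond breaks. N5-N8 drops to a single bond, and C7-C2 becomes a double bond. The atom that carries the changed group is thus itself a reacting atom, one of the two ends of the chain. Each product is a neutral five-membered ring of N4, N8, N5, C7 and C2, with chlorine on C2 and hydrogen on C7.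

For either member a barrier is the height above the separated molecules; gaps of 1.0 kcal/mol or less are left uncalled; the energies in both media rest on the geometries optimised in the gas phase; the numbers compared are electronic energies at B3LYP-D3(BJ)/def2-SVP.

In the gas phase the calculation gives 12.0 kcal/mol for the isopropyl member and 8.3 kcal/mol for the trifluoroacetyl member: the trifluoroacetyl member has the lower barrier, by 3.7 kcal/mol.

The isopropyl member comes to a barrier of 14.0 kcal/mol in a conductor-like polarizable continuum model of acetonitrile, the trifluoroacetyl member to one of 12.1 kcal/mol: the trifluoroacetyl member has the lower barrier, by 1.9 kcal/mol.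

The barriers move by +2.0 kcal/mol for the isopropyl member and by +3.8 kcal/mol for the trifluoroacetyl member between the gas phase and the conductor-like model of acetonitrile: the gap (the trifluoroacetyl member's barrier less the isopropyl member's) goes from -3.7 kcal/mol to -1.9 kcal/mol and so moves by 1.8 kcal/mol.

With 354 pairs of 297 reactions of this class counted, a single barrier moves by a median of 3.7 kcal/mol, the gap of a pair by a median of 1.1 kcal/mol, signs left aside; eight of ten gaps stay within 2.1 kcal/mol; of the 213 pairs with a called gap in the gas phase the order is the same in the conductor-like model of acetonitrile for 173, the other way round for 2 and too close to call for 38; this pair is among those counted.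

As for a further pair of this class, the gap in the gas phase stands for the gap in the conductor-like model of acetonitrile, give or take 2.1 kcal/mol in eight cases of ten; a barrier by itself moves by 3.7 kcal/mol in the median, at least twice as far as a gap (1.1 kcal/mol); what is counted is what the change of medium does to a pair's gap, not the error of the continuum model.

Worked on this pair: a move of 1.8 kcal/mol, within the allowance of 2.1 kcal/mol; the order of the two holds, with the trifluoroacetyl member the lower in the gas phase as in the conductor-like model of acetonitrile.

How often such an estimate holds was counted on some computed cases of the class; for further cases it may hold less often.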